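In `c1cc(C/[C:1](=[O+:4]/[O-:7])[CH2:3]c2ccoc2)co1>>c1cc(C/[C:1]([O:4][OH:7])=[CH:3]/c2ccoc2)co1`, the bond to be made is H3-O7 and the bond to be broken is H3-C3. The step drawn here, read from left to right, is a 1,4-shift of a hydrogen from the syn alkyl group of a carbonyl oxide to its end oxygen.

The reactant is a carbonyl oxide, drawn with a positive charge on O4 and a negative charge on O7. O4 is double-bonded to C1 and single-bonded to O7, and the chain C1, O4, O7 ends at O7, which carries no hydrogen. C1 has two carbon neighbours, both methylene carbons, and each of these bears a furan ring, a five-membered ring of four carbons and one oxygen, attached through a ring carbon that is not adjacent to the ring oxygen. One of the methylene carbons is C3, the syn group of the drawing: besides H3 it holds a further hydrogen, its furan ring and C1. The product is a neutral alkenyl hydroperoxide, with no formal charge on any atom. H3 passes from C3 to O7, and O7 becomes the hydroxy end of the hydroperoxy group on C1. C3-C1 rises to a double bond, and C1-O4 drops to a single bond. In the product, C1 is an alkene carbon that bears O4 and the methylene carbon; C3 is the alkene carbon at the other end, with one hydrogen and its furan ring.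

Each reaction energy is taken between the reactant and the product, each at its lowest located minimum; both levels are run on one set of geometries, from B3LYP-D3(BJ)/def2-SVP; the energies are electronic, in the gas phase. For this step the calculation gives a reaction energy of -21.7 kcal/mol at M06-2X/def2-TZVP and of -19.7 kcal/mol at ωB97M-V/def2-TZVP; that is a shift of +2.0 kcal/mol. Over 62 counted steps of this class, the median shift is +1.7 kcal/mol, with eight of ten between +1.3 kcal/mol and +2.2 kcal/mol; among those counted, this step lies inside that span. With a further step of this class in hand, the reaction energy at ωB97M-V/def2-TZVP is estimated as the one at M06-2X/def2-TZVP plus 1.7 kcal/mol, with a margin of 0.5 kcal/mol, as far as that span reaches from the median; it is the shift's spread that the margin measures: how near either level comes to the true value is another matter. For this step the rule yields -21.7 kcal/mol plus 1.7 kcal/mol, that is -20.0 kcal/mol; the calculation at ωB97M-V/def2-TZVP has -19.7 kcal/mol, a gap of 0.3 kcal/mol, inside the margin.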